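`COc1ccccc1[C:4]1=[C:9](C(F)(F)F)[CH2:8][O:2][C:5](=O)[CH2:7]1>>COc1ccccc1[C:4]([C:9](C(F)(F)F)=[CH2:8])=[CH2:7].O=[C:5]=[O:2]`

`N#CC[C:4]1=[C:9](C(F)(F)F)[CH2:8][O:2][C:5](=O)[CH2:7]1>>N#CC[C:4]([C:9](C(F)(F)F)=[CH2:8])=[CH2:7].O=[C:5]=[O:2]`

Taken from left to right as drawn, the one reaction is a retro-hetero-Diels-Alder loss of carbon dioxide from a 3,6-dihydro-2-pyranone to a diene and so is the other.

The single change between the two structures is the group on C4: 2-methoxyphenyl in the 2-methoxyphenyl member, cyanomethyl in the cyanomethyl member. Left-hand side, each member: one molecule, a six-membered ring with one ring oxygen and one ring carbonyl carbon. Right-hand side, each member: two molecules, an open-chain diene and carbon dioxide.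

Atom labels are shared, so one account does for both. Going round the ring on the left: C4, C9, C8, O2, C5, C7, and back to C4, with the ring double bond between C4 and C9. Two bonds are gone on the right: C7-C5 breaks and C8-O2 breaks. The diene chain is C7, C4, C9, C8, and C5 with O2 is the carbon dioxide. No new pair of atoms gets bonded. What the right-hand side has instead: C7-C4 rises to a double bond, C9-C8 rises to a double bond, and O2-C5 rises to a double bond, while C4-C9 drops to a single bond.

Where the changed group is: bonded to C4 on both sides, so directly on an atom whose bonds change, in the ring on the left and at an inner carbon of the diene on the right. C4 is next to C7, one end of the broken C7-C5 bond. In the 2-methoxyphenyl member a benzene ring carbon is the atom on C4, with the methoxy group further off, on the neighbouring ring carbon. In the cyanomethyl member a methylene carbon is the atom on C4, with the cyano group further off, on that methylene.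

Only the level changes; the reaction energies stay electronic and in the gas phase; one definition serves both members: right-hand side less left-hand side, taken between the separate, relaxed molecules of the two sides; a difference of 1.0 kcal/mol or less is too close to call; above that, the lower reaction energy is the more negative or less positive one; the structures of reactants and products were optimised once, at B3LYP-D3(BJ)/def2-SVP, and both levels use them.

At B3LYP-D3(BJ)/def2-SVP the reaction energy of the 2-methoxyphenyl member is 4.4 kcal/mol and that of the cyanomethyl member 2.0 kcal/mol; the difference comes to 2.4 kcal/mol, and the lower value belongs to the cyanomethyl member.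

The 2-methoxyphenyl member has a reaction energy of 2.5 kcal/mol at ωB97M-V/def2-TZVP, the cyanomethyl member one of 0.3 kcal/mol: a difference of 2.2 kcal/mol, and the cyanomethyl member lies lower.

The cyanomethyl member's reaction energy less the 2-methoxyphenyl member's equals the energy of an exchange on paper, in which the cyanomethyl member's reaction runs forwards and the 2-methoxyphenyl member's backwards.

The shifts from B3LYP-D3(BJ)/def2-SVP to ωB97M-V/def2-TZVP are -1.9 kcal/mol (the 2-methoxyphenyl member) and -1.7 kcal/mol (the cyanomethyl member); with its sign, the difference is -2.4 kcal/mol before and -2.2 kcal/mol after the change, 0.2 kcal/mol apart.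

In this class, where 387 pairs of 306 reactions are counted, 0.4 kcal/mol is the median size of a difference's change, 1.3 kcal/mol that of a reaction energy's shift; in eight pairs out of ten the change is 1.2 kcal/mol or less; for the 285 pairs that can be ranked at B3LYP-D3(BJ)/def2-SVP, the ranking at ωB97M-V/def2-TZVP is the same in 254, reversed in none and too close to call in 31; this pair is part of that count.

For a pair of the class that was not counted, estimate the difference at ωB97M-V/def2-TZVP by the one at B3LYP-D3(BJ)/def2-SVP; eight times out of ten the two lie within 1.2 kcal/mol; the ranking is kept in 254 of 285 ranked pairs; single reaction energies are shifted at least twice as much, 1.3 kcal/mol against 0.4 kcal/mol in the median; the counts compare one setting with the other and give no verdict on either level.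

For this pair the rule is off by 0.2 kcal/mol, a miss within the 1.2 kcal/mol that covers eight pairs in ten; the ranking is the same both times: the cyanomethyl member lies lower at B3LYP-D3(BJ)/def2-SVP and at ωB97M-V/def2-TZVP.

How often such an estimate holds was counted on some computed cases of the class; for further cases it may hold less often.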